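Right, eyes on the board, and let's take this one slowly. Here is the step as drawn: `CCOC(=O)/[C:7](=[CH:4]/[N-:5][N+:9]#[C:6]C)[CH3:8]>>CCOC(=O)[C:7](/[CH:4]=[N:5]\[N:9]=[CH:6]\C)=[CH2:8]`. What can you read off it before any calculation? Start on the left, at C6. It carries a methyl group and a triple bond to N9, and N9 bears the positive formal charge. Next to N9 sits N5 with the negative formal charge, and N5 is attached to C4, a carbon with one hydrogen. C4 is double-bonded to C7. And what hangs on C7? Two things: the ethyl ester group and the methyl carbon C8, which holds H8.

Now compare the right-hand side. H8 has moved from C8 to C6: H8-C8 breaks and H8-C6 forms. Between those two carbons the drawing rearranges as well. C8-C7 rises to a double bond, C7-C4 drops to a single bond, C4-N5 rises to a double bond, and N9-C6 drops from a triple to a double bond. C8 ends up as a methylene end on C7, and both formal charges have gone.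

The step drawn here, read from left to right, is a [1,6] shift of hydrogen from a methyl group, cis to the dipole on the far carbon of the vinyl group, to the nitrile carbon of an N-vinyl nitrile imine, giving an azine. This shift is one of two rival steps of this nitrile imine, and this calculation does not show it to beat the other, ring closure to a 4H-pyrazole.

Now for your questions. How high is the barrier of this shift? Does the figure stay put when you change the level on the same geometries? What happens when a continuum medium surrounds the molecule? And where does the path end?

You need a convention before any energy: unless something else is named, an energy here is an electronic energy at ωB97M-V/def2-TZVP on geometries from B3LYP-D3(BJ)/def2-SVP in the gas phase and a barrier is counted from the reactant at its lowest located minimum. How high, then? This shift faces a barrier that comes to 28.1 kcal/mol in electronic energy above the reactant at its lowest located minimum at ωB97M-V/def2-TZVP//B3LYP-D3(BJ)/def2-SVP in the gas phase.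

Next, keep the structures and change the level. With the saddle point and the minima on both sides kept as optimised at B3LYP-D3(BJ)/def2-SVP, the barrier in electronic energy above the reactant at its lowest located minimum in the gas phase comes to 26.4 kcal/mol at B3LYP-D3(BJ)/def2-SVP, 27.9 kcal/mol at B3LYP/6-31G(d), 29.0 kcal/mol at M06-2X/6-311+G(d,p), 28.0 kcal/mol at ωB97X-D/def2-TZVP and 28.1 kcal/mol at ωB97M-V/def2-TZVP. What does each change do against the level of the geometries? Take them one at a time. In electronic energy in the gas phase, the change from B3LYP-D3(BJ)/def2-SVP to B3LYP/6-31G(d)//B3LYP-D3(BJ)/def2-SVP raises the barrier, counted from the reactant at its lowest located minimum, by 1.5 kcal/mol. Next, in electronic energy in the gas phase, the change from B3LYP-D3(BJ)/def2-SVP to M06-2X/6-311+G(d,p)//B3LYP-D3(BJ)/def2-SVP raises the barrier, counted from the reactant at its lowest located minimum, by 2.6 kcal/mol. And then, in electronic energy in the gas phase, the change from B3LYP-D3(BJ)/def2-SVP to ωB97X-D/def2-TZVP//B3LYP-D3(BJ)/def2-SVP raises the barrier, counted from the reactant at its lowest located minimum, by 1.6 kcal/mol.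

What does a continuum medium do to this barrier? Begin with one solvent and two models. At B3LYP-D3(BJ)/def2-SVP, in electronic energy, a conductor-like polarizable continuum model of toluene in place of the gas phase moves the barrier, counted from the reactant at its lowest located minimum, by 0.7 kcal/mol: the two values count as about the same. Alongside it, at B3LYP-D3(BJ)/def2-SVP, in electronic energy, the SMD (solvation model based on density) continuum model of toluene in place of the gas phase raises the barrier, counted from the reactant at its lowest located minimum, by 1.4 kcal/mol. Now the other solvent, again with two models. At B3LYP-D3(BJ)/def2-SVP, in electronic energy, a conductor-like polarizable continuum model of acetonitrile in place of the gas phase raises the barrier, counted from the reactant at its lowest located minimum, by 1.4 kcal/mol. Alongside it, at B3LYP-D3(BJ)/def2-SVP, in electronic energy, the SMD (solvation model based on density) continuum model of acetonitrile in place of the gas phase raises the barrier, counted from the reactant at its lowest located minimum, by 1.7 kcal/mol.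

Where does the step lead? This shift shows a reaction energy that comes to -15.7 kcal/mol in electronic energy between the minima at the two ends of the path at B3LYP-D3(BJ)/def2-SVP in the gas phase. It also has a reaction energy that comes to -21.1 kcal/mol in electronic energy between the minima at the two ends of the path at ωB97M-V/def2-TZVP//B3LYP-D3(BJ)/def2-SVP in the gas phase.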